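Let us start with what is drawn. The reactant is `[H]/N=[C:5](/N)[N:7](C)C[N:4]=[O:1]`. C5 is the carbon of the guanidine unit: it carries an imine nitrogen, an amino group and the tertiary nitrogen N7. N7 bears a methyl group and a methylene group, and that methylene carries the nitroso group, N4 doubly bonded to O1. The product is `[H]/N=[C:5](/N)[O:1][N:4]1C[N:7]1C`. There C5 sits on O1, and N4, the methylene carbon and N7 make a three-membered ring. So we can name the changes from the drawings alone: N7-N4 forms, C5-O1 forms, N7-C5 breaks, and N4-O1 drops to a single bond. The reacting atoms C5, N7, N4 and O1 form a ring of four atoms at the transition state.

Now, what would one say with only these drawings in hand? The forecaster reasoned that N7 could offer its lone pair to N4 only once N7 had let go of C5. It therefore expected the cleavage at N7 to come ahead of the ring closure. The forecaster judged that these two events would be separated along the path, so that the path should run in two stages over a single saddle. The forecaster thought the small ring would put the product high in energy, and so the transition state should be late. For the height, the forecaster argued from a strong conjugated bond to be broken and from a neutral molecule that would have no charge delocalisation to help, and it expected a high barrier.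

Let us walk the path and see. Two conventions before any number goes on the board: bond orders are Wiberg bond orders in the IAO basis and charges are IAO charges; and the level is B3LYP-D3(BJ)/def2-SVP in the gas phase and the energies are given in electronic energy, unless something else is named; a barrier is counted from the minimum at the reactant end of the path.

We look at the start of the stretch, and we ask where N4 stands relative to N7 and where O1 stands relative to C5. In the calculation, 2% into the stretch of the path in which the bonds change, the electronic energy at B3LYP-D3(BJ)/def2-SVP in the gas phase stands at 23.3 kcal/mol above the minimum at the reactant end of the path; N7-N4 is 2.05 Å long (bond order 0.16), C5-O1 is 2.39 Å long (0.02), N7-C5 is 1.42 Å long (1.03).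

What do we watch next? The three distances again, now at the top of the profile. As for the place of the saddle, the transition state lies at 57% of the stretch of the path in which the bonds change. There the four-atom ring looks like this: 57% into the stretch of the path in which the bonds change, the electronic energy at B3LYP-D3(BJ)/def2-SVP in the gas phase stands at 69.9 kcal/mol above the minimum at the reactant end of the path; N7-N4 is 1.51 Å long (bond order 0.86), C5-O1 is 1.89 Å long (0.38), N7-C5 is 1.73 Å long (0.58).

Which of the three bonds is ahead at that point? At the transition state, N7-N4 is further along than N7-C5, and at the transition state, C5-O1 is less advanced than N7-N4.

The midpoints of the individual changes place the sequence along the whole stretch. N7-N4 reaches half of its change at 34% of the stretch of the path in which the bonds change. For the bond that is given up, N7-C5 reaches half of its change at 60% of that stretch, and for the new link to oxygen, C5-O1 reaches half of its change at 63% of that stretch. Along the path N7-C5 and C5-O1 change together.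

That lets us go through the sequence question: the blind forecast that N7-C5 would change before N7-N4 along the path does not hold: along the path N7-N4 changes before N7-C5. The forecast that the path would run in two stages does not hold: along the path the bonds change in one stage. Regarding the location of the saddle, the forecast that the transition state would be late does not hold: judged by how far the bond changes have come, the transition state is central.

What remains is the height. The top of the path corresponds to a barrier of 69.9 kcal/mol in electronic energy above the minimum at the reactant end of the path at B3LYP-D3(BJ)/def2-SVP in the gas phase. A single-point energy on the same geometries yields a barrier of 67.4 kcal/mol in electronic energy above the minimum at the reactant end of the path at ωB97M-V/def2-TZVP//B3LYP-D3(BJ)/def2-SVP in the gas phase. For the height of the climb, the blind forecast of 55.0 kcal/mol for the barrier in electronic energy above the minimum at the reactant end of the path at B3LYP-D3(BJ)/def2-SVP in the gas phase came out 14.9 kcal/mol too low.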